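`C[B:2](C)[CH2:3][C:1](C1CC1)=[O:7]`

Nothing is taken on trust here, so start with the drawing. Boron B2 carries two methyl groups and has its third bond to the methylene carbon C3. C3 is joined to the carbonyl carbon C1, and C1 bears a cyclopropyl ring and the double bond to O7. The reaction as drawn is `C[B:2](C)[CH2:3][C:1](C1CC1)=[O:7]>>C[B:2](C)[O:7][C:1](C1CC1)=[CH2:3]`.

As drawn, from left to right, this step is a 1,3-shift of boron from carbon to oxygen in an alpha-boryl ketone.

Read across the arrow, B2-O7 forms, B2-C3 breaks, C3-C1 rises to a double bond and C1-O7 drops to a single bond. The forecaster reasoned that O7 would donate a lone pair into the empty orbital on B2. It reasoned that B2-C3 would be pushed into the developing C3-C1 double bond. The forecaster argued that the boron-oxygen bond would be much stronger than the boron-carbon bond lost, so the product should lie well below the reactant. The transition state should then come early and still look like the reactant. The forecaster reasoned that B2-O7 would lead, since the empty orbital on B2 would be available with no bond cleavage. The forecaster assumed that B2-C3 would weaken as a consequence of that donation. The whole motion should run in one stage through a single transition state. The forecaster judged the height of the barrier from that driving force.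

Now the path itself, with the eye on B2-O7 and B2-C3. Energies are given in electronic energy at B3LYP-D3(BJ)/def2-SVP in the gas phase, unless something else is named, and a barrier is counted from the minimum at the reactant end of the path. The bond orders are of Wiberg's kind, in the IAO basis.

How long are B2-O7 and B2-C3 on the climb, and how much bond order do they carry? 25% into the stretch of the path in which the bonds change, the electronic energy at B3LYP-D3(BJ)/def2-SVP in the gas phase stands at 3.3 kcal/mol above the minimum at the reactant end of the path; B2-O7 is 1.87 Å long (bond order 0.42), B2-C3 is 1.66 Å long (0.86).

Where, then, does the transition state lie? The transition state comes at 46% of the stretch of the path in which the bonds change. The blind forecast that the transition state would be early does not hold: judged by how far the bond changes have come at the transition state, 53% on average (under 40% early, over 60% late), the transition state is central; the per cent of the stretch says where it lies on the way, which is another measure.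

What does it cost to reach that transition state? The calculation returns a barrier in electronic energy above the minimum at the reactant end of the path at ωB97M-V/def2-TZVP//B3LYP-D3(BJ)/def2-SVP in the gas phase that comes to 6.9 kcal/mol. The path itself shows a barrier in electronic energy above the minimum at the reactant end of the path at B3LYP-D3(BJ)/def2-SVP in the gas phase that comes to 8.1 kcal/mol. The blind forecast of 15.0 kcal/mol for the barrier in electronic energy above the minimum at the reactant end of the path at B3LYP-D3(BJ)/def2-SVP in the gas phase came out 6.9 kcal/mol too high.

Do B2-O7 and B2-C3 change together, or one after the other? B2-O7 reaches half of its change at 40% of the stretch of the path in which the bonds change, and B2-C3 reaches half of its change at 47% of that stretch. As for the sequence, the blind forecast that B2-O7 would change before B2-C3 along the path has the numbers leaning in its favour: they put B2-O7 ahead, though not by enough on every measure for a firm call. The forecast that the path would run in one stage holds: along the path the bonds change in one stage.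

How much of B2-C3 is left further along? 74% into the stretch of the path in which the bonds change, the electronic energy at B3LYP-D3(BJ)/def2-SVP in the gas phase stands at 4.9 kcal/mol below the minimum at the reactant end of the path; B2-O7 is 1.41 Å long (bond order 1.01), B2-C3 is 2.64 Å long (0.05).

At 74% of that stretch the path is not yet at its end: the energy there lies 12.3 kcal/mol above the minimum at the product end of the path. For the whole step, the calculation gives a reaction energy in electronic energy between the minima at the two ends of the path at B3LYP-D3(BJ)/def2-SVP in the gas phase that comes to -17.2 kcal/mol.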